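Look at what sits on and next to the reacting atoms in this reaction: `COC(=O)[C@H]1[C@H](C(C)=O)[C@@H:8]2[CH:7]=[N:3][C@@:2]1(C)[N:1]=[N:5]2>>COC(=O)[C@H]1[C@H](C(C)=O)[CH:8]=[CH:7][N:3]=[C:2]1C.[N:5]#[N:1]`. The step drawn here, read from left to right, is a retro-Diels-Alder loss of dinitrogen from the bicyclic adduct of an azine and an alkene.

The reactant is a bicycle with two bridgehead carbons, C2 and C8, joined by three bridges of two atoms each. Any two of the bridges make a six-membered ring. C2 carries a methyl group and C8 carries one hydrogen. One bridge is the nitrogen-nitrogen double bond N1-N5, with N1 bonded to C2 and N5 bonded to C8. A second bridge holds the carbon-nitrogen double bond C7-N3: N3 is bonded to C2, and C7 carries one hydrogen and is bonded to C8. The third bridge is two saturated carbons, each with one hydrogen. The one bonded to C2 carries a methyl ester group, and the one bonded to C8 carries an acetyl group. These two groups stand on no reacting atom; each stands one carbon away from a bridgehead, the ester next to C2 and the acetyl next to C8.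

Two bonds break: C2-N1 and N5-C8. They are the two bonds that tie the nitrogen bridge to the bridgeheads. N1-N5 rises to a triple bond, and those two atoms leave as dinitrogen. In the organic product one six-membered ring remains. C2-N3 rises to a double bond, C8-C7 rises to a double bond, and C7-N3 drops to a single bond. C2 now bears its methyl group, the double bond to N3 and the ester-bearing carbon. C8 now bears its hydrogen, the double bond to C7 and the acetyl-bearing carbon.

Counted from the reactant at its lowest located minimum; in this class one molecule passes through the saddle point; all at B3LYP-D3(BJ)/def2-SVP, geometries and harmonic frequencies too, as an ideal gas at 298.15 K and 1 atm. From electronic to Gibbs free energy a barrier adds three changes: zero-point energy, thermal enthalpy, and entropy times minus the temperature. A correction of -2.2 kcal/mol leads from 7.2 kcal/mol in electronic energy to 5.0 kcal/mol in free energy. One molecule keeps its translation and nearly all its rotation: the entropy term alone comes to -0.5 kcal/mol. 214 reactions of the class are counted: their median correction is -2.2 kcal/mol, and four of five run from -2.4 kcal/mol to -1.9 kcal/mol; here it lies inside that range. For a further reaction of the class: its electronic barrier less 2.2 kcal/mol, margin 0.3 kcal/mol: enough in at least four of five counted reactions. For this reaction the median correction gives 5.0 kcal/mol, the computed barrier 5.0 kcal/mol: a gap of 0.0 kcal/mol, inside the margin.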